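Structures first: `O=[S:6](C(F)F)C(F)F.Fc1cc(F)cc([C:9](=[O:3])[O:4][OH:2])c1>>O=[S:6](C(F)F)(C(F)F)=[O:2].Fc1cc(F)cc([C:9]([OH:3])=[O:4])c1`. S6 carries two difluoromethyl groups and the oxygen of the sulfoxide. In the peracid, C9 sits on a ring with two fluorines, has a double bond to O3 and a single bond to O4, and O4 is joined to O2, which holds H2. As drawn, two bonds form, S6-O2 and H2-O3, and two break, O2-O4 and O2-H2. C9-O3 drops to a single bond and O4-C9 rises to a double bond. On the right of the drawing, O2 sits on S6 and the former H2 sits on O3.

The step drawn here, read from left to right, is an oxidation of a sulfoxide to a sulfone by a peracid. The barrier is computed for the neutral sulfoxide and the neutral peracid in the gas phase, so it gives no rate, and this step alone does not show how a sulfoxide compares with its sulfide.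

Now for the saddle point between these two ends. How high does it stand? How far does the number move from one kind of energy to the next, and how far with the standard state? Where does the step end up? Note to self: keep the kinds apart, since each number answers to its own name.

Unless something else is named, an energy here is an electronic energy at ωB97M-V/def2-TZVP on geometries from B3LYP-D3(BJ)/def2-SVP in the gas phase and a barrier is counted from the separated molecules. Bare electronic energy comes first, and the saddle point stands at a 24.9 kcal/mol barrier in electronic energy above the separated molecules at ωB97M-V/def2-TZVP//B3LYP-D3(BJ)/def2-SVP in the gas phase. Zero-point energy goes in next, giving a 24.5 kcal/mol barrier in electronic energy with zero-point energy above the separated molecules at ωB97M-V/def2-TZVP//B3LYP-D3(BJ)/def2-SVP in the gas phase. At B3LYP-D3(BJ)/def2-SVP in the gas phase, electronic energy with zero-point energy in place of electronic energy moves the barrier, counted from the separated molecules, by 0.4 kcal/mol: the two values count as about the same. Enthalpy is the next kind along, with a 24.6 kcal/mol barrier in enthalpy above the separated molecules at ωB97M-V/def2-TZVP//B3LYP-D3(BJ)/def2-SVP in the gas phase. At B3LYP-D3(BJ)/def2-SVP in the gas phase, enthalpy in place of electronic energy moves the barrier, counted from the separated molecules, by 0.3 kcal/mol: the two values count as about the same. Free energy is the next kind, and the harmonic treatment comes to a 35.5 kcal/mol barrier in free energy (harmonic, 1 atm) above the separated molecules at ωB97M-V/def2-TZVP//B3LYP-D3(BJ)/def2-SVP in the gas phase. At B3LYP-D3(BJ)/def2-SVP in the gas phase, free energy (harmonic, 1 atm) in place of electronic energy raises the barrier, counted from the separated molecules, by 10.6 kcal/mol.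

The treatment of low modes after Grimme places each vibration's entropy between that of a harmonic oscillator and that of a free rotor, closer to the rotor the softer the vibration, while zero-point energy and enthalpy stay harmonic. With that treatment the saddle point carries a 38.1 kcal/mol barrier in free energy (low modes after Grimme, 1 atm) above the separated molecules at ωB97M-V/def2-TZVP//B3LYP-D3(BJ)/def2-SVP in the gas phase.

Last on my list is the standard state. The harmonic value at the other standard state is a 33.6 kcal/mol barrier in free energy (harmonic, 1 M) above the separated molecules at ωB97M-V/def2-TZVP//B3LYP-D3(BJ)/def2-SVP in the gas phase. The low-mode value at that standard state is a 36.2 kcal/mol barrier in free energy (low modes after Grimme, 1 M) above the separated molecules at ωB97M-V/def2-TZVP//B3LYP-D3(BJ)/def2-SVP in the gas phase.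

Then the end of the path. The step has a -56.1 kcal/mol reaction energy in electronic energy between the minima at the two ends of the path at B3LYP-D3(BJ)/def2-SVP in the gas phase. It also has a -69.5 kcal/mol reaction energy in electronic energy between the minima at the two ends of the path at ωB97M-V/def2-TZVP//B3LYP-D3(BJ)/def2-SVP in the gas phase.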